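`CC1C[C:4](C)(O)[C:7]1=O.[OH2:9]`

C4 bears a methyl and a hydroxyl group and stands right next to C7, the carbonyl carbon of a ketone, in the reaction `CC1C[C:4](C)(O)[C:7]1=O.[OH2:9]>>CC(C[CH:4](C)O)[C:7](=O)[OH:9]`. A carbon-hydrogen bond forms, a carbon-oxygen bond forms, a carbon-carbon bond breaks and a hydrogen-oxygen bond breaks: this pattern the step shares with the other members of its class, steps that start from two molecules, all from a public data set, all recomputed at one level. In the steps of one class the same bonds change and the same ones share an atom; the members have at most 10 non-hydrogen atoms. The ketone is a four-membered carbon ring, `CC1C[C:4](C)(O)[C:7]1=O`, and its partner is one molecule of water, `[OH2:9]`. Besides C4 and C7, the ring holds a methylene bonded to C4 and a carbon bonded to C7 that bears one hydrogen and the other methyl group. C4 carries no hydrogen in the ketone. The water molecule has O9 bonded to H9 and to a second hydrogen. Nothing in the drawing carries a formal charge. The ring bond C4-C7 breaks, and the ring opens at that point. O9-H9 breaks as well, which divides the water molecule into a hydrogen and a hydroxyl group. The new bond C4-H9 forms at the carbon that held the ring bond, and the new bond C7-O9 forms at the carbonyl carbon. At the saddle point, C4, C7, O9 and H9 form a ring of four atoms. The product `C[CH:4](O)CC(C)[C:7](=O)[OH:9]` is an open chain: C7 now bears O9 as the hydroxyl group of a carboxylic acid, and C4 now bears the former H9 as the carbon of a secondary alcohol.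

Measured from the separated molecules, the two barriers share one level, B3LYP-D3(BJ)/def2-SVP, which also gave geometries and harmonic frequencies; each gas counts as ideal, 1 atm, 298.15 K; in this class two molecules meet at the saddle point. Zero-point energy, thermal enthalpy and entropy all change on the way up; the first two changes, and minus the temperature times the third, make the electronic barrier a free energy of activation. The electronic barrier of this step, 49.0 kcal/mol, becomes 59.0 kcal/mol in free energy: the correction amounts to +10.0 kcal/mol. The entropy term alone comes to +11.8 kcal/mol: at the saddle point two molecules move as one unit, and free motion has turned into vibration. 66 of this class's steps give a median correction of +7.8 kcal/mol; their middle four fifths span +6.5 kcal/mol to +9.8 kcal/mol; the step told here lies over that range. With only the electronic barrier of a further step in hand: add 7.8 kcal/mol, keep 2.0 kcal/mol as margin; at least four of five counted steps lay inside. This step's own sum, 56.8 kcal/mol, misses the computed 59.0 kcal/mol by 2.2 kcal/mol: outside the margin. With the geometries unchanged, a better level, ωB97M-V/def2-TZVP, gives this step an electronic barrier of 57.6 kcal/mol.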